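In `C[C:9]1=[CH:4][CH:11]=[C:8](c2ccoc2)[CH2:12][CH2:6]1.[CH2:1]=[CH2:3]>>C[c:9]1[cH:4][cH:11][c:8](-c2ccoc2)[cH:12][cH:6]1.[CH3:1][CH3:3]` two bonds have to be made, H12-C1 and H6-C3, and two have to be broken, H12-C12 and C6-H6.

As drawn, from left to right, this step is a transfer of two hydrogens from a dihydroarene to an alkene, drawn as one step.

H12 leaves C12 and ends on C1, and H6 leaves C6 and ends on C3. C12 and C6 are neighbours in the six-membered ring of `C[C:9]1=[CH:4][CH:11]=[C:8](c2ccoc2)[CH2:12][CH2:6]1`, which carries a methyl group on C9 and a furan ring on C8. C1 and C3 are the two carbons of `[CH2:1]=[CH2:3]`. C1-C3 drops to a single bond and C12-C6 gains double-bond character. The products are `Cc1ccc(-c2ccoc2)cc1` and `CC`.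

At which level were the structures found? The saddle point and the minima on both sides were optimised at B3LYP-D3(BJ)/def2-SVP in the gas phase, and every other level here is a single point on those geometries. Energies are given in electronic energy at B3LYP-D3(BJ)/def2-SVP in the gas phase and a barrier is counted from the separated molecules, unless something else is named.

What does another level do to the barrier of this transfer? The structures stay as they are, and only the energy is taken anew. Take B3LYP/6-31G(d) to begin with. Set against B3LYP-D3(BJ)/def2-SVP, B3LYP/6-31G(d)//B3LYP-D3(BJ)/def2-SVP raises the barrier, counted from the separated molecules, by 7.6 kcal/mol; both barriers are in electronic energy in the gas phase. And what does PBE0-D3(BJ)/def2-SVP do? Set against B3LYP-D3(BJ)/def2-SVP, PBE0-D3(BJ)/def2-SVP//B3LYP-D3(BJ)/def2-SVP lowers the barrier, counted from the separated molecules, by 3.4 kcal/mol; both barriers are in electronic energy in the gas phase.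

How high is the barrier itself at each level? On the geometries optimised at B3LYP-D3(BJ)/def2-SVP, the saddle point's and those of the minima on both sides, the barrier in electronic energy above the separated molecules in the gas phase comes to 24.0 kcal/mol at B3LYP-D3(BJ)/def2-SVP, 31.6 kcal/mol at B3LYP/6-31G(d) and 20.6 kcal/mol at PBE0-D3(BJ)/def2-SVP.

And the energy of the whole step, from the separate molecules on the left to those on the right? The calculation has a reaction energy that comes to -39.2 kcal/mol between the separate, relaxed molecules of the two sides, in electronic energy at B3LYP-D3(BJ)/def2-SVP in the gas phase. Next comes a reaction energy that comes to -41.1 kcal/mol between the separate, relaxed molecules of the two sides, in electronic energy at B3LYP/6-31G(d)//B3LYP-D3(BJ)/def2-SVP in the gas phase. Then comes a reaction energy that comes to -39.8 kcal/mol between the separate, relaxed molecules of the two sides, in electronic energy at PBE0-D3(BJ)/def2-SVP//B3LYP-D3(BJ)/def2-SVP in the gas phase. Outside that comparison, ωB97M-V/def2-TZVP, which benchmarks usually find more accurate, gives this step a barrier of 34.5 kcal/mol on the same geometries. ωB97M-V/def2-TZVP also gives this step a reaction energy of -36.7 kcal/mol, though there it is not clearly the better level.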